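Take the reaction as drawn and look at which groups sit on and next to the reacting atoms: `COC(=O)C[C:7]1=[CH:4][C@@H:3](C)[C:5](=[O:9])[CH2:2]1>>COC(=O)C[C:7](/[CH:4]=[CH:3]/C)=[CH2:2].[C-:5]#[O+:9]`. As drawn, from left to right, this step is a cheletropic loss of carbon monoxide from a cyclic ketone to a diene.

What do you have on the left? One molecule, built on a five-membered carbon ring that runs C5, C3, C4, C7, C2 and back to C5. C5 is the ketone carbon, and O9 is its oxygen. Which groups flank that carbon? On one side you find C3, a stereocentre that bears a methyl group and one hydrogen. On the other side you find C2, a methylene group with two hydrogens. C3 is bonded to C4, and C2 is bonded to C7. Between C4 and C7 lies the one carbon-carbon double bond of the ring. C4 bears one hydrogen. C7 bears the side chain, a methylene group that leads to a methyl ester. That ester group stands outside the ring, and none of its bonds is among those that change.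

What has to change, then? Two bonds break, C3-C5 and C2-C5, and both belong to the ketone carbon. C5 and O9 make up the carbon monoxide on the right, where C5-O9 is drawn as a triple bond. The other product is the open-chain diene `[CH2:2]=[C:7](/[CH:4]=[CH:3]/C)CC(=O)OC`, and the ring is gone. What is new in it? C3-C4 rises to a double bond, with the methyl group on C3. C7-C2 rises to a double bond, which makes C2 a terminal methylene group. C4-C7 drops to a single bond and links the two double bonds.

In this class one molecule passes through the saddle point; level, geometries and harmonic frequencies: B3LYP-D3(BJ)/def2-SVP, gas phase; both barriers count from the reactant at its lowest located minimum. The energy that vibrations keep at absolute zero, the zero-point energy, differs between starting point and saddle point: that difference is added. This reaction's barrier: 51.0 kcal/mol in electronic energy, 48.8 kcal/mol with zero-point energy; the correction is -2.2 kcal/mol. Four in five of 383 counted reactions of the class show a correction from -2.8 kcal/mol to -2.3 kcal/mol, median -2.5 kcal/mol. For a further reaction of the class: its electronic barrier less 2.5 kcal/mol, margin 0.3 kcal/mol: enough in at least four of five counted reactions. For this reaction the median correction gives 48.5 kcal/mol, the computed barrier 48.8 kcal/mol: a gap of 0.3 kcal/mol, inside the margin.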